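The groups on the reacting atoms can be read from the drawing, `COCC[N+:5]([B-:9](F)(F)[CH2:8][CH:6]=[CH2:7])=[CH2:3]>>COCC[N:5]([B:9](F)F)[CH2:3][CH2:7][CH:6]=[CH2:8]`. The step drawn here, read from left to right, is a transfer of the allyl group from boron to the imine carbon within the adduct of an allylborane with an imine, over a ring of six, giving an aminoborane. In the reactant, N5 bears a positive formal charge and B9 a negative one, and these two atoms are bonded to each other. N5 also carries a methoxyethyl chain and a double bond to C3, a methylene carbon. B9 also carries two fluorines and the allyl group, attached through its methylene carbon C8. Within that group, C8 is bonded to the methine carbon C6, and C6 is double-bonded to the terminal methylene carbon C7. In the step, the new bond C7-C3 forms and C8-B9 breaks. N5-C3 drops to a single bond, C7-C6 drops to a single bond, and C6-C8 rises to a double bond. The product carries no formal charges. It is an aminoborane in which N5 bears B9 with its two fluorines, the methoxyethyl chain, and a chain that runs through C3, C7 and C6 to end in the double bond to C8. Barriers are heights above the reactant at its lowest located minimum; the barriers told here are electronic energies, all at B3LYP-D3(BJ)/def2-SVP; every structure stays as optimised in the gas phase; a solvent model changes the energy alone. The transition state computed for this step is a boat. This step has a barrier of 11.4 kcal/mol in the gas phase and one of 13.6 kcal/mol in a conductor-like polarizable continuum model of acetonitrile: a change of +2.2 kcal/mol. Across the 81 steps counted in this class, the shifts centre on a median of +2.1 kcal/mol, with eight of ten inside +0.9 kcal/mol to +3.2 kcal/mol; this step is one of the counted; it lies within that span. Turning to a further step of this class, the class's rule gives that step's barrier in the conductor-like model of acetonitrile as the one in the gas phase plus 2.1 kcal/mol, the margin being 1.2 kcal/mol, the span's greatest distance from the median; that margin is on the change of medium alone; more than half of the median shift is margin here (1.2 kcal/mol of 2.1 kcal/mol): the direction carries to a further step, the size much less so. This step's barrier by the rule is 11.4 kcal/mol plus 2.1 kcal/mol, which is 13.5 kcal/mol, while the conductor-like model of acetonitrile gives 13.6 kcal/mol; the gap, 0.1 kcal/mol, lies inside the margin; had nothing been added, 2.2 kcal/mol would lie between the two.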